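`Br[C:3]#[N+:7][O-:4].CN(C)[C:6]#[N:5]`

Five atoms make up the ring in which the bonds change, C3, N7 and O4 from one molecule and C6 and N5 from the other, in the reaction `Br[C:3]#[N+:7][O-:4].CN(C)[C:6]#[N:5]>>CN(C)[c:6]1[o:4][n:7][c:3](Br)[n:5]1`. As drawn, from left to right, this step is a 1,3-dipolar cycloaddition of a nitrile oxide to a nitrile. The nitrile oxide `[O-:4][N+:7]#[C:3]Br` has the chain C3, N7, O4: C3 carries the bromine and a triple bond to N7, and N7, with a formal positive charge, is bonded to O4, which has a formal negative charge. The nitrile `CN(C)[C:6]#[N:5]` has a triple bond between C6 and N5, and C6 carries the dimethylamino group. Two bonds form: C3-N5 joins the carbon end of the nitrile oxide to the nitrogen of the nitrile, and O4-C6 joins its oxygen end to the carbon that holds the dimethylamino group. In the product `CN(C)[c:6]1[n:5][c:3](Br)[n:7][o:4]1` the formal charges are gone, and the ring runs C6, O4, N7, C3, N5 and back to C6, with the bromine on C3 and the dimethylamino group on C6. C3-N7 and N5-C6, triple bonds in the reactants, are ring bonds in the product.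

The structures give the bonds and leave the energies open. How high is the saddle point between these molecules and the ring? Does that height stay put when the same geometries are evaluated at other levels? Where does the path end?

For what follows, the level is ωB97M-V/def2-TZVP//B3LYP-D3(BJ)/def2-SVP in the gas phase and the energies are given in electronic energy, unless something else is named; a barrier is counted from the separated molecules. For the height of the saddle point, the calculation gives a 10.5 kcal/mol barrier in electronic energy above the separated molecules at ωB97M-V/def2-TZVP//B3LYP-D3(BJ)/def2-SVP in the gas phase. Other levels can be applied to the same structures. With the saddle point and the minima on both sides kept as optimised at B3LYP-D3(BJ)/def2-SVP, the barrier in electronic energy above the separated molecules in the gas phase comes to 7.5 kcal/mol at B3LYP-D3(BJ)/def2-SVP, 4.6 kcal/mol at B3LYP-D3(BJ)/6-31G(d), 9.4 kcal/mol at PBE0-D3(BJ)/def2-TZVP, 11.7 kcal/mol at ωB97X-D/def2-SVP and 10.5 kcal/mol at ωB97M-V/def2-TZVP. Each entry can be read against the level that produced the geometries. In electronic energy in the gas phase, the change from B3LYP-D3(BJ)/def2-SVP to B3LYP-D3(BJ)/6-31G(d)//B3LYP-D3(BJ)/def2-SVP lowers the barrier, counted from the separated molecules, by 2.9 kcal/mol. Beside this, in electronic energy in the gas phase, the change from B3LYP-D3(BJ)/def2-SVP to PBE0-D3(BJ)/def2-TZVP//B3LYP-D3(BJ)/def2-SVP raises the barrier, counted from the separated molecules, by 1.9 kcal/mol. Next to these, in electronic energy in the gas phase, the change from B3LYP-D3(BJ)/def2-SVP to ωB97X-D/def2-SVP//B3LYP-D3(BJ)/def2-SVP raises the barrier, counted from the separated molecules, by 4.2 kcal/mol.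

Where does the path lead from the saddle point? The step has a reaction energy in electronic energy between the minima at the two ends of the path at ωB97M-V/def2-TZVP//B3LYP-D3(BJ)/def2-SVP in the gas phase that comes to -68.5 kcal/mol. The same minima give a reaction energy in electronic energy between the minima at the two ends of the path at B3LYP-D3(BJ)/def2-SVP in the gas phase that comes to -61.9 kcal/mol.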